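Which bonds change in this step, and what numbers go with it?

Let us take it from the drawing and look at what sits on the reacting atoms: `C[N+:5]([B-:4](F)(F)[CH2:1][C:7](C(F)(F)F)=[CH2:2])=[CH2:8]>>C[N:5]([B:4](F)F)[CH2:8][CH2:2][C:7](C(F)(F)F)=[CH2:1]`. As drawn, from left to right, this step is a transfer of the allyl group from boron to the imine carbon within the adduct of an allylborane with an imine, over a ring of six, giving an aminoborane.

The left side is one molecule with two formal charges of opposite sign, minus on B4 and plus on N5. B4 bears two fluorines and the carbon C1, a methylene group. C1 is joined to C7, and the trifluoromethyl group stands on C7. C7 is double-bonded to C2, a methylene end. N5 is double-bonded to C8, which is the imine carbon and also a methylene carbon. A methyl group sits on N5.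

The right side is again one molecule, this time with no formal charges at all. Its new bond is C2-C8, which links the methylene end of the old double bond to the imine carbon. C1-B4 breaks, and B4 then carries no carbon. C7-C1 rises to a double bond, and C1 becomes the methylene end of the new alkene. C2-C7 drops to a single bond. N5-C8 drops to a single bond as well. In the product a chain of single bonds runs from C7 through C2 and C8 to N5.

In this class one molecule becomes another; both reaction energies are taken between the reactant and the product, each at its lowest located minimum, the reactant side's energy being taken off the product side's; the level is B3LYP-D3(BJ)/def2-SVP in the gas phase, for geometries and harmonic frequencies too. The correction of this step is +1.7 kcal/mol: its reaction energy is -21.6 kcal/mol in electronic energy and -19.9 kcal/mol with zero-point energy. Every vibration keeps some energy even at absolute zero, its zero-point energy, and the correction is the change of that energy; no molecule is gained or lost here, so the correction reflects stiffer or softer vibrations, not more or fewer of them. Taking every class together, over 17,607 computed steps in which one molecule becomes another, none larger than 26 non-hydrogen atoms, the corrections have their median at 0.0 kcal/mol; -0.9 kcal/mol to +1.9 kcal/mol holds four in five; so the rule by the count of molecules reads, for a step of no known class: its electronic reaction energy unchanged, with 1.9 kcal/mol as the margin. The 192 steps counted for this class have their median correction at +1.8 kcal/mol, and four in five of the corrections lie between +1.5 kcal/mol and +2.1 kcal/mol; the step told here stands inside that range. On a further step of the class the estimate of the reaction energy with zero-point energy is its electronic reaction energy plus 1.8 kcal/mol, with a margin of 0.3 kcal/mol, that range's farthest reach from its median, which covers at least four in five of the counted steps; what the margin covers is the correction's spread, not the error of a reaction energy. Worked on this step, the rule by the count of molecules keeps -21.6 kcal/mol; the calculation has -19.9 kcal/mol; the two lie 1.7 kcal/mol apart, inside the count's margin of 1.9 kcal/mol. With the class's median instead, -21.6 kcal/mol plus 1.8 kcal/mol makes -19.8 kcal/mol, 0.1 kcal/mol away from the computed -19.9 kcal/mol, inside the class's margin of 0.3 kcal/mol; on this step the class's rule is the closer of the two.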